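`[F:2][C:9][F:8].CCOC(C)(C)[C:7]#[CH:5]`

Which bonds have to be made and broken among C9, C5 and C7 in `[F:2][C:9][F:8].CCOC(C)(C)[C:7]#[CH:5]>>CCOC(C)(C)[C:7]1=[CH:5][C@:9]1([F:2])[F:8]`, and what does each reacting atom bear at the end?

As drawn, from left to right, this step is an addition of a singlet carbene to an alkyne (a cyclopropene forms).

The bonds to be made are C9-C5 and C9-C7, and both of them end on the same atom, C9. No bond has to be broken as drawn. C5-C7 stays in place as a link between its two carbons: it is a triple bond in the reactant and drops to a double bond in the product.

The two reactants carry these atoms. The first, `[F:2][C:9][F:8]`, is a single carbon, C9, bearing two fluorine atoms, F2 and F8. C9 has two bonds, no hydrogen and no formal charge. The second, `[CH:5]#[C:7]C(C)(C)OCC`, is an open chain that ends in a triple bond between C7 and C5. C5 is the terminal carbon and bears one hydrogen. C7 bears a carbon that has no hydrogen of its own and holds two methyl groups and an ethoxy group, joined through the oxygen. That oxygen stands two bonds away from C7. The two ends of the triple bond therefore differ as drawn: hydrogen on C5, carbon on C7. Neither reactant holds a ring, and neither carries a formal charge.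

Nothing leaves in this step: every atom of both reactants appears in the one product, and no atom changes the carbon it is attached to. The methyl and ethoxy groups are drawn alike on both sides.

What is new in the product, `CCOC(C)(C)[C:7]1=[CH:5][C:9]1([F:2])[F:8]`, is a ring of three carbons, C5, C7 and C9, with its double bond between C5 and C7 and with F2 and F8 on the ring carbon C9.

B3LYP-D3(BJ)/def2-SVP for energies, geometries and harmonic frequencies alike, ideal gases at 298.15 K and 1 atm each; in this class two molecules meet at the saddle point, and barriers count from the separated molecules. A Gibbs free energy of activation adds to the electronic barrier the changes in zero-point energy, thermal enthalpy and, times minus the temperature, entropy. In electronic energy 4.9 kcal/mol, in free energy 16.3 kcal/mol: this reaction's correction comes to +11.4 kcal/mol. Two molecules become one unit at the saddle point, so free motion turns into vibration: the entropy term alone comes to +11.2 kcal/mol. Four in five of 35 counted reactions of the class show a correction from +10.7 kcal/mol to +12.3 kcal/mol, median +11.8 kcal/mol; here it lies inside that range. Adding 11.8 kcal/mol to the electronic barrier of each of these reactions gave the one in free energy to within 1.1 kcal/mol in at least four cases in five: the margin to keep. This reaction's own sum, 16.7 kcal/mol, misses the computed 16.3 kcal/mol by 0.4 kcal/mol: inside the margin. On the same geometries the more reliable ωB97M-V/def2-TZVP gives this step an electronic barrier of 11.9 kcal/mol.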